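Two molecules stand on the left and one ring on the right: `[CH2:3]=[O+:4][O-:7].COC(=O)[C:5](OC(C)=O)=[CH2:2]>>COC(=O)[C@@:5]1(OC(C)=O)[CH2:3][O:4][O:7][CH2:2]1`. The forecaster thought first of a very reactive dipole and of a ring closure that should give off a great deal of energy. The step drawn here, read from left to right, is a 1,3-dipolar cycloaddition of a carbonyl oxide to an alkene. Partner A is `[CH2:3]=[O+:4][O-:7]`, which bears C3, O4 and O7, and partner B is `[CH2:2]=[C:5](OC(C)=O)C(=O)OC`, which bears C2 and C5.

What can be read off before anything is computed? C5 of partner B bears an ester group and an acetoxy group, and C2 is a bare methylene end. Two bonds form, C3-C5 and O7-C2. C3-O4 and C5-C2 each drop to a single bond. The product as drawn is a five-membered ring with a peroxide link in it. Three things then have to be settled: how high the barrier is, how long the two forming bonds are at the saddle point, and where on the path that saddle point lies.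

The forecaster reasoned that the electronic hurdle should be small. It argued that the loss of translational and rotational freedom should still raise the free energy barrier above that hurdle. For the lengths, the forecaster expected O7 to reach for the bare end C2. It expected C3 to approach the substituted carbon C5 more slowly. The oxygen-carbon distance at the saddle point should then be the shorter of the two. The forecaster concluded that a ring closure releasing so much energy should have an early transition state.

What kind of point is the top of the path? The optimised structure has a single imaginary frequency of 223i cm-1. Along the path the bonds change in one stage.

What does an energy mean here, before any is quoted? Unless something else is named, an energy here is a free energy (harmonic, 1 M) at ωB97M-V/def2-TZVP on geometries from B3LYP-D3(BJ)/def2-SVP in the gas phase, and a barrier is counted from the separated molecules. What lies between the two sides of the drawn step? The calculation gives a -54.7 kcal/mol reaction energy in free energy (harmonic, 1 M) between the separate, relaxed molecules of the two sides at ωB97M-V/def2-TZVP//B3LYP-D3(BJ)/def2-SVP in the gas phase. And how high is the climb on the way there? It comes out as a barrier of 6.1 kcal/mol in free energy (harmonic, 1 M) above the separated molecules at ωB97M-V/def2-TZVP//B3LYP-D3(BJ)/def2-SVP in the gas phase. The blind forecast of 19.0 kcal/mol for the barrier in free energy (harmonic, 1 M) above the separated molecules at ωB97M-V/def2-TZVP//B3LYP-D3(BJ)/def2-SVP in the gas phase was 12.9 kcal/mol too high.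

What must each partner pay to take up its shape at the saddle point? The electronic distortion energy of partner A at B3LYP-D3(BJ)/def2-SVP in the gas phase, 2.5 kcal/mol, is smaller than that of partner B, 4.7 kcal/mol. The two then meet with an electronic interaction energy of -17.8 kcal/mol between the two distorted partners at the transition state at B3LYP-D3(BJ)/def2-SVP in the gas phase. Which pair of frontier orbitals lies closer in energy? The gap from the HOMO of partner B to the LUMO of partner A at B3LYP-D3(BJ)/def2-SVP, 4.9 eV, is smaller than the gap from the HOMO of partner A to the LUMO of partner B at B3LYP-D3(BJ)/def2-SVP, 5.3 eV.

Does charge pass between the partners? That question needs a definition. By bond order is meant the Wiberg bond order in the IAO basis, by charge the IAO charge, at B3LYP-D3(BJ)/def2-SVP. Partner A has given up 0.03 e of charge at the transition state, and partner B has taken up 0.03 e of charge at the transition state.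

Now the distances themselves, one at a time. For the carbon-carbon contact the optimised structure has C3-C5 at 2.56 Å at the transition state. The forecast of 2.50 Å for C3-C5 was 0.06 Å too short, which counts as a hit. The oxygen-carbon contact stands at O7-C2 at 2.14 Å. The forecast of 2.05 Å for O7-C2 was 0.09 Å too short, which counts as a hit. What are these contacts to become? The product has C3-C5 at 1.54 Å at the product end of the path and O7-C2 at 1.41 Å.

A distance alone leaves open how much bond is there. What do the bond orders say? The saddle point has C3-C5 with a bond order of 0.17 at the transition state and O7-C2 with a bond order of 0.29. Beside them stand C3-O4 with a bond order of 1.46 and C5-C2 with a bond order of 1.56, the two bonds drawn double on the left. How much of the road does that make? C3-C5 has covered 16% of the way to its product bond order, and O7-C2 has covered 25% of the way to its product bond order. On average the two forming bonds stand at 20% of their change in bond order. The blind forecast that the transition state would be early holds: the saddle point is early.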